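How close can someone get to the barrier and the transition state of this sulfoxide step from the structures alone?

Let us begin with what the forecaster had in hand. It could see the structures, the bonds that change, the level and the medium, and it could see no number of the calculation: no energy, no length, no bond order.

The step, with its reacting atoms labelled, is `C[S@:3]([CH2:7][C:9](c1cccnc1)=[CH2:2])=[O:1]>>C[S:3][O:1][CH2:2][C:9](c1cccnc1)=[CH2:7]`.

Read the left side atom by atom. S3 carries a methyl group, O1 and C7, and C7 is joined to C9. C9 carries the pyridine ring and a double bond to the end carbon C2. On the right side, O1 is bonded to S3 and to C2, and the double bond now joins C9 and C7. So C2-O1 forms and C7-S3 breaks in the same step. C9-C7 rises to a double bond, C2-C9 drops to a single bond, and S3-O1 drops to a single bond. At the transition state, S3, O1, C2, C9 and C7 make up a ring of five atoms.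

The step drawn here, read from left to right, is a [2,3]-sigmatropic rearrangement of an allylic sulfoxide or selenoxide (the Mislow-Evans type).

The forecaster reasoned that the methyl group on sulfur would be a spectator. The forecaster thought that the pyridine ring on C9 would slightly stabilize the reactant alkene and the transition state, and that it would make the attack of O1 on C2 a little less favorable. It concluded that the net effect on the barrier would be small. The forecaster reasoned that the step would be mildly uphill because a strong sulfur-oxygen bond would be traded for a weaker single bond. It reasoned that this should push the transition state toward the product side. The forecaster expected C7-S3 to be stretched considerably and C2-O1 to be still fairly long. The forecaster judged that formation and cleavage would be roughly balanced, so the transition state should be central.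

Now to the calculation. It locates a saddle point with a single imaginary frequency of 275i cm-1. The path has a single stage.

How high is that saddle point? The level is ωB97M-V/def2-TZVP//B3LYP-D3(BJ)/def2-SVP in the gas phase and the energies are given in electronic energy, unless something else is named; a barrier is counted from the reactant at its lowest located minimum. Across the five methods, the barrier in electronic energy above the reactant at its lowest located minimum in the gas phase, always with the saddle point and the minima on both sides as optimised at B3LYP-D3(BJ)/def2-SVP, comes to 14.3 kcal/mol at B3LYP-D3(BJ)/def2-SVP, 25.7 kcal/mol at M06-2X/def2-TZVP, 17.5 kcal/mol at PBE0-D3(BJ)/def2-SVP, 22.5 kcal/mol at ωB97X-D/6-311+G(d,p) and 26.4 kcal/mol at ωB97M-V/def2-TZVP. The blind forecast of 26.0 kcal/mol for the barrier in electronic energy above the reactant at its lowest located minimum at ωB97M-V/def2-TZVP//B3LYP-D3(BJ)/def2-SVP in the gas phase lies 0.4 kcal/mol under the calculated value and counts as a hit.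

Now the geometry of the ring. For the carbon-oxygen bond, the optimised structures have C2-O1 at 1.42 Å at the product end of the path and C2-O1 at 2.07 Å at the transition state. The forecast of 2.05 Å for C2-O1 is 0.02 Å shorter than the calculated value and counts as a hit. For the carbon-sulfur bond, the structures have C7-S3 at 1.88 Å at the reactant end of the path and C7-S3 at 2.46 Å at the transition state. The forecast of 2.40 Å for C7-S3 is 0.06 Å shorter than the calculated value and counts as a hit.

What about the bonding inside the ring? Bond orders are Wiberg bond orders in the IAO basis and charges are IAO charges, at B3LYP-D3(BJ)/def2-SVP. The saddle structure carries a bond order of 0.36 for C2-O1 at the transition state and a bond order of 0.37 for C7-S3. The other ring bonds carry a bond order of 1.41 for C9-C7, a bond order of 1.43 for C2-C9 and a bond order of 1.17 for S3-O1.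

The sulfur atom appears as S3 with a charge of 1.04 e at the reactant end of the path and then as S3 with a charge of 0.68 e at the transition state. The oxygen atom appears as O1 with a charge of -0.87 e at the reactant end of the path and then as O1 with a charge of -0.68 e at the transition state.

The motion over the saddle can be read as well: C2-O1 makes up 69% of the stretching of the two forming and breaking bonds in the imaginary mode, and C7-S3 makes up 31% of the stretching of the two forming and breaking bonds in the imaginary mode.

How far have the two bonds come? C2-O1 has made 37% of its change in bond order at the transition state, and C7-S3 has made 55% of its change in bond order. On average the two forming and breaking bonds stand at 46% of their change in bond order. The blind forecast that the transition state would be central holds: the transition state is central.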